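Reaction to keep straight, with the bonds to make and break read off its labels: `C[C:2]#[N+:3][O-:7].FC(F)(F)/[N:8]=[CH:6]/c1ccccc1>>C[C:2]1=[N:3][O:7][C@H:6](c2ccccc2)[N:8]1C(F)(F)F`. The step drawn here, read from left to right, is a 1,3-dipolar cycloaddition of a nitrile oxide to an imine. C2-N8 and O7-C6 are the two bonds to make, and the drawing breaks none outright. The pairing is worth writing down: C2 of the nitrile oxide joins N8 of the imine, and O7 of the nitrile oxide joins C6 of the imine.

The nitrile oxide `C[C:2]#[N+:3][O-:7]` has a methyl group on C2, a triple bond C2-N3, and O7 on N3, with a formal plus charge on N3 and a formal minus charge on O7. The imine `FC(F)(F)/[N:8]=[CH:6]/c1ccccc1` has a double bond N8-C6; N8 carries a trifluoromethyl group, and C6 carries a phenyl ring and one hydrogen.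

Two bonds already present also count as changing in the drawing. C2-N3 is triple in the nitrile oxide and double in the product. N8-C6 drops to a single bond. N3-O7 is drawn single on both sides of the arrow. The methyl group, the phenyl ring and the trifluoromethyl group have no changing bond of their own.

What is new in the product `C[C:2]1=[N:3][O:7][C@H:6](c2ccccc2)[N:8]1C(F)(F)F` is a five-membered ring of C2, N3, O7, C6 and N8, with the formal charges gone. C2 now bears the methyl group, N3 and N8. N8 bears C2, C6 and the trifluoromethyl group. O7 links N3 and C6. C6 bears O7, N8, the phenyl ring and its hydrogen, and it is a stereocentre, drawn in one configuration.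

Counted from the separated molecules: electronic energies, gas phase, geometries from B3LYP-D3(BJ)/def2-SVP throughout. This step's barrier is 13.6 kcal/mol at M06-2X/def2-TZVP and 10.0 kcal/mol at ωB97M-V/def2-TZVP: it moves by -3.6 kcal/mol. The 50 steps of its class computed alike show -2.6 kcal/mol in the median for that change, eight of ten between -3.4 kcal/mol and -1.6 kcal/mol: this step lies under the lower end of that span. A next step of this class computed alike: its barrier at M06-2X/def2-TZVP plus the class's median, give or take 1.0 kcal/mol, is what to expect at ωB97M-V/def2-TZVP: it held in eight of ten or more of these steps. For this step too the sum came within the allowance: 11.0 kcal/mol, 1.0 kcal/mol from its barrier at ωB97M-V/def2-TZVP; the allowance is the longer of the span's two sides, so a step beyond the span's nearer end can still lie within the allowance; taken as it is, the barrier at M06-2X/def2-TZVP misses that at ωB97M-V/def2-TZVP by 3.6 kcal/mol; this step is itself among the 50 steps counted.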